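`C[SiH2:6][CH2:4]/[CH:1]=[CH:2]/c1ccc(F)cc1>>C[SiH2:6][C@H:2](c1ccc(F)cc1)[CH:1]=[CH2:4]`

`COC/[CH:2]=[CH:1]/[CH2:4][SiH2:6]C>>COC[C@H:2]([CH:1]=[CH2:4])[SiH2:6]C`

Each of the two reactions drawn here, read from left to right, is a 1,3-silyl shift of an allylsilane.

The single change between the two structures stands on C2: the 4-fluorophenyl member bears a 4-fluorophenyl ring on that carbon, the methoxymethyl member a methoxymethyl group, whose methylene carbon is bonded to C2 and to an oxygen carrying a methyl group. The remainder of the drawing is common to both. Each reactant has a silicon atom, Si6, that bears one methyl group and two hydrogens and is bonded to the methylene carbon C4; C4 is joined to C1, and C1 is double-bonded to C2, with the double bond drawn trans. In both reactions the Si6-C2 bond forms and the Si6-C4 bond breaks. As drawn, C1-C2 drops to a single bond and C4-C1 rises to a double bond. The varied group therefore sits directly on a reacting atom, the carbon that gains the bond to silicon. Each product has a terminal vinyl unit made of C1 and C4, and its C2 is a stereocentre bearing hydrogen, the methylsilyl group, that vinyl unit and the varied group.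

No lower barrier is named where the two lie within 1.0 kcal/mol; a barrier means, for both members, the height above the reactant at its lowest located minimum; the numbers compared are electronic energies in the gas phase; no structure is optimised anew for either level: the geometries are those of B3LYP-D3(BJ)/def2-SVP.

The 4-fluorophenyl member's barrier stands at 45.3 kcal/mol and the methoxymethyl member's at 48.6 kcal/mol at M06-2X/def2-TZVP; between the two lies a gap of 3.3 kcal/mol, the 4-fluorophenyl member being the lower.

At ωB97M-V/def2-TZVP one finds a barrier of 47.1 kcal/mol for the 4-fluorophenyl member and of 49.8 kcal/mol for the methoxymethyl member, a gap of 2.7 kcal/mol with the 4-fluorophenyl member as the lower.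

From M06-2X/def2-TZVP to ωB97M-V/def2-TZVP the 4-fluorophenyl member's barrier moves by +1.8 kcal/mol and the methoxymethyl member's by +1.2 kcal/mol; the gap, the methoxymethyl member's barrier less the 4-fluorophenyl member's, goes from +3.3 kcal/mol to +2.7 kcal/mol: a move of 0.6 kcal/mol.

Taking the counted pairs of the class together, 257 pairs of 198 reactions, 1.4 kcal/mol is the median size of a barrier's move and 0.2 kcal/mol that of a gap's; eight of ten gaps move by 0.6 kcal/mol or less; where the gap is called at M06-2X/def2-TZVP, in 161 pairs, the order holds at ωB97M-V/def2-TZVP in 148, turns in none and is too close to call in 13; the count takes in this pair too.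

With a further pair of the class in view, the estimate of the gap at ωB97M-V/def2-TZVP is the gap at M06-2X/def2-TZVP, to within 0.6 kcal/mol in eight cases of ten; a barrier by itself moves by 1.4 kcal/mol in the median, at least twice as far as a gap (0.2 kcal/mol); these numbers are on the change of level alone, not on how true either level is.

Worked on this pair: a move of 0.6 kcal/mol, within the allowance of 0.6 kcal/mol; the order of the two holds, with the 4-fluorophenyl member the lower at M06-2X/def2-TZVP as at ωB97M-V/def2-TZVP.

How often such an estimate holds was counted on some computed cases of the class; for further cases it may hold less often.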